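The question is which bonds are made and changed, and between which labelled atoms, in `[N-:9]=[N+:8]=[O:3].COC(=O)[C:5]#[C:1]C(C)(C)C>>COC(=O)[c:5]1[n:9][n:8][o:3][c:1]1C(C)(C)C`.

The alkyne `COC(=O)[C:5]#[C:1]C(C)(C)C` carries a methyl ester group on C5 and a tert-butyl group on C1, and these two carbons share the triple bond. Its partner `[N-:9]=[N+:8]=[O:3]` is a chain of three atoms with N8 in the centre, O3 at one end and N9 at the other; the formal positive charge stands on N8 and the formal negative charge on N9. The product `COC(=O)[c:5]1[n:9][n:8][o:3][c:1]1C(C)(C)C` is a single molecule built on a five-membered ring, whose atoms run C5, N9, N8, O3, C1 and back to C5. As drawn, from left to right, this step is a 1,3-dipolar cycloaddition of nitrous oxide to an alkyne.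

Two bonds form. O3-C1 is a new bond from the oxygen end of the chain to the carbon bearing the tert-butyl group. N9-C5 is a new bond from the nitrogen end of the chain to the carbon bearing the ester group. Drawn with localised bonds, the ring has a single bond at O3-N8, which is double in the reactant: O3-N8 drops to a single bond. In the same drawing the triple bond C1-C5 drops to a double bond. The formal charges on N8 and N9 are gone in the product.

Throughout this class two molecules become one; both reaction energies are differences between the separate, relaxed molecules of the two sides, product side less reactant side; geometries, harmonic frequencies and energies are all computed at B3LYP-D3(BJ)/def2-SVP in the gas phase. This step has an electronic reaction energy of -48.9 kcal/mol; with zero-point energy it stands at -45.7 kcal/mol: a correction of +3.2 kcal/mol. The correction is a change in zero-point energy, the energy that every vibration keeps even at absolute zero: where two molecules join, part of their translation and rotation turns into new vibrations, which add to the product side's zero-point energy. For the 22,029 computed steps of whatever class in which two molecules become one, the largest with 28 non-hydrogen atoms, around a median of +4.5 kcal/mol, four in five of the corrections lie from +3.4 kcal/mol to +5.6 kcal/mol; for a step whose class is not counted, that gives: electronic reaction energy plus 4.5 kcal/mol, margin 1.1 kcal/mol. That margin comes from the classes counted, most of them cycloadditions, and holds less often outside them. Narrowed to this class (56 counted steps) the median correction is +3.5 kcal/mol and four in five fall between +3.2 kcal/mol and +3.9 kcal/mol; this step lies at the lower end of that range. The finer rule puts the reaction energy with zero-point energy of a further step of the class at its electronic reaction energy plus 3.5 kcal/mol, margin 0.4 kcal/mol, as far as that range reaches from the median; a margin here is on the correction alone, not on the reaction energy's own accuracy. For this step the coarser estimate is -44.4 kcal/mol, the computed value -45.7 kcal/mol: 1.3 kcal/mol away, outside the coarser rule's margin of 1.1 kcal/mol. By the class's median, -48.9 kcal/mol plus 3.5 kcal/mol, the estimate for this step is -45.4 kcal/mol: a gap of 0.3 kcal/mol to the computed -45.7 kcal/mol, inside the class's margin of 0.4 kcal/mol; of the two the class's rule lands nearer.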